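How far does the barrier of the step `C[C@@H:3]1[CH:6]=[C:4](c2ncco2)[CH2:5][N:8]=[N:9]1>>C/[CH:3]=[CH:6]\[C:4](c1ncco1)=[CH2:5].[N:8]#[N:9]` differ from one level of theory to the next?

Two bonds have to break, C3-N9 and C5-N8, the links that hold the N8-N9 unit in the six-membered ring of `C[C@@H:3]1[CH:6]=[C:4](c2ncco2)[CH2:5][N:8]=[N:9]1`. No new link between atoms has to be made; the new bonding lies in the bonds already there. N8-N9 rises to a triple bond and leaves as dinitrogen, C3-C6 rises to a double bond, C4-C5 rises to a double bond, and C6-C4 drops to a single bond. C3 keeps its methyl group and C4 its oxazole ring, so the carbon part comes away as the diene `C=C(/C=C\C)c1ncco1`. The step drawn here, read from left to right, is a retro-Diels-Alder loss of dinitrogen from a 3,6-dihydropyridazine to a diene.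

The saddle point and the minima on both sides were optimised at B3LYP-D3(BJ)/def2-SVP, and every other level here is a single point on those geometries. What does going to each of those levels do to the barrier? How high is the barrier at each of them? And what is the reaction energy at each? For all that comes next, energies are given in electronic energy at B3LYP-D3(BJ)/def2-SVP in the gas phase, unless something else is named, and a barrier is counted from the reactant at its lowest located minimum.

The shifts come first, one level at a time, starting with a change of the basis set alone. Set against B3LYP-D3(BJ)/def2-SVP, B3LYP-D3(BJ)/def2-TZVP//B3LYP-D3(BJ)/def2-SVP lowers the barrier, counted from the reactant at its lowest located minimum, by 1.4 kcal/mol, both in electronic energy in the gas phase. The next single point changes functional and basis set alike. Set against B3LYP-D3(BJ)/def2-SVP, M06-2X/def2-TZVP//B3LYP-D3(BJ)/def2-SVP raises the barrier, counted from the reactant at its lowest located minimum, by 2.8 kcal/mol, both in electronic energy in the gas phase. Another single point on the same geometries changes both as well. Set against B3LYP-D3(BJ)/def2-SVP, ωB97M-V/def2-TZVP//B3LYP-D3(BJ)/def2-SVP raises the barrier, counted from the reactant at its lowest located minimum, by 4.1 kcal/mol, both in electronic energy in the gas phase. Then come two single points that differ from each other in the basis set. The first of that pair keeps the basis set of the geometry's own level. Set against B3LYP-D3(BJ)/def2-SVP, ωB97X-D/def2-SVP//B3LYP-D3(BJ)/def2-SVP raises the barrier, counted from the reactant at its lowest located minimum, by 6.0 kcal/mol, both in electronic energy in the gas phase. Its partner closes the series of shifts. Set against B3LYP-D3(BJ)/def2-SVP, ωB97X-D/def2-TZVP//B3LYP-D3(BJ)/def2-SVP raises the barrier, counted from the reactant at its lowest located minimum, by 4.6 kcal/mol, both in electronic energy in the gas phase.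

The barriers themselves come in the same order of levels, beginning with the geometry's own. On the geometries optimised at B3LYP-D3(BJ)/def2-SVP, the saddle point's and those of the minima on both sides, the barrier in electronic energy above the reactant at its lowest located minimum in the gas phase comes to 14.3 kcal/mol at B3LYP-D3(BJ)/def2-SVP, 12.9 kcal/mol at B3LYP-D3(BJ)/def2-TZVP, 17.1 kcal/mol at M06-2X/def2-TZVP, 18.4 kcal/mol at ωB97M-V/def2-TZVP, 20.4 kcal/mol at ωB97X-D/def2-SVP and 18.9 kcal/mol at ωB97X-D/def2-TZVP.

The remaining question concerns the whole step, from the ring compound to the diene and dinitrogen as separate molecules. The step carries a reaction energy in electronic energy between the separate, relaxed molecules of the two sides at B3LYP-D3(BJ)/def2-SVP in the gas phase that comes to -26.6 kcal/mol. The same two sides show a reaction energy in electronic energy between the separate, relaxed molecules of the two sides at B3LYP-D3(BJ)/def2-TZVP//B3LYP-D3(BJ)/def2-SVP in the gas phase that comes to -32.5 kcal/mol. Next in the order stands a reaction energy in electronic energy between the separate, relaxed molecules of the two sides at M06-2X/def2-TZVP//B3LYP-D3(BJ)/def2-SVP in the gas phase that comes to -33.0 kcal/mol. After it comes a reaction energy in electronic energy between the separate, relaxed molecules of the two sides at ωB97M-V/def2-TZVP//B3LYP-D3(BJ)/def2-SVP in the gas phase that comes to -31.9 kcal/mol. Then the calculation has a reaction energy in electronic energy between the separate, relaxed molecules of the two sides at ωB97X-D/def2-SVP//B3LYP-D3(BJ)/def2-SVP in the gas phase that comes to -24.9 kcal/mol. Closing the series is a reaction energy in electronic energy between the separate, relaxed molecules of the two sides at ωB97X-D/def2-TZVP//B3LYP-D3(BJ)/def2-SVP in the gas phase that comes to -30.6 kcal/mol.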